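The bonds to be made in `CC(=O)[N-:2]/[N+:1](C)=[N:3]/C.C1[CH:4]=[CH:8]1>>CC(=O)[N:2]1[N:1](C)[N:3](C)[C@@H:4]2C[C@H:8]12` are N3-C4 and N2-C8; N3-N1 drops to a single bond, and C4-C8 drops to a single bond. The step drawn here, read from left to right, is a 1,3-dipolar cycloaddition of an azimine to an alkene.

The left side holds two molecules. The dipole `C/[N:3]=[N+:1](\C)[N-:2]C(C)=O` is an open chain of three nitrogens with N1 in the middle and N2 and N3 at its ends. N1 bears the formal positive charge and N2 the formal negative charge. An acetyl group stands on N2, and a methyl group stands on each of N1 and N3. The alkene `[CH:8]1=[CH:4]C1` is cyclopropene: C4 and C8 are its double-bonded carbons, and a methylene group closes its three-membered ring. The two ends of the dipole carry different groups, whereas C4 and C8 each carry one hydrogen, and swapping the labels C4 and C8 gives the same connectivity on the right. The right side is the single molecule `CC(=O)[N:2]1[C@H:8]2C[C@H:4]2[N:3](C)[N:1]1C`. Its five-membered ring runs through three nitrogens and two carbons and shares one carbon-carbon bond with a three-membered ring. No bond is drawn as broken. Each nitrogen of the product has three single bonds, and the product carries a formal charge on none of its atoms. C4 and C8 are drawn as stereocentres in the product.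

Everything here is at B3LYP-D3(BJ)/def2-SVP in the gas phase, the geometries and harmonic frequencies too; each reaction energy is the difference between the separate, relaxed molecules of the two sides: what the product side has, less what the reactant side has; the class is one in which two molecules become one; free energies are for ideal gases at 298.15 K, each species at 1 atm. The correction of this step is +18.8 kcal/mol: its reaction energy is -69.7 kcal/mol in electronic energy and -50.9 kcal/mol in free energy. +15.1 kcal/mol is the entropy term by itself: two freely moving molecules have become one, which trades translation and rotation for vibration; the rest of the correction, +3.7 kcal/mol, is zero-point energy and thermal enthalpy. Leaving the class aside and counting all 22,021 computed steps in which two molecules become one, none larger than 28 non-hydrogen atoms, the median correction is +18.1 kcal/mol, four in five from +16.1 kcal/mol to +19.7 kcal/mol; for a step whose class is not counted, that gives: electronic reaction energy plus 18.1 kcal/mol, margin 2.0 kcal/mol. That margin comes from the classes counted, most of them cycloadditions, and does not hold for every class: many steps that join two molecules add only about 15 kcal/mol. Counting this class alone, 232 steps give a median correction of +19.0 kcal/mol, four in five between +17.4 kcal/mol and +19.8 kcal/mol; the step told here stands inside that range. The class's rule gives a further step's reaction energy in free energy as its electronic reaction energy plus 19.0 kcal/mol, give or take 1.6 kcal/mol (how far that range reaches from its median); the two margins come from how far the corrections scatter; the error of the level itself is in neither. This step by the coarser rule: -51.6 kcal/mol, against -50.9 kcal/mol from the calculation, a gap of 0.7 kcal/mol, inside that rule's margin of 2.0 kcal/mol. With the class known, -69.7 kcal/mol plus 19.0 kcal/mol comes to -50.7 kcal/mol, which leaves 0.2 kcal/mol to the computed -50.9 kcal/mol, inside the class's margin of 1.6 kcal/mol; here the class's rule comes nearer.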